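The ring to watch holds five reacting atoms at the saddle point of `Fc1c(F)c(F)c([N:2]=[N+:5]=[N-:3])c(F)c1F.C[C:6](C=O)=[CH2:7]>>C[C@@:6]1(C=O)[N:2](c2c(F)c(F)c(F)c(F)c2F)[N:5]=[N:3][CH2:7]1`: N2, N5 and N3 of the azide, C6 and C7 of the alkene. The step drawn here, read from left to right, is a 1,3-dipolar cycloaddition of an azide to an alkene. Read from the drawing, N2 carries the aryl ring with its five fluorines, and N3 is the bare terminal nitrogen of the azide. On the other partner, C7 is the methylene end, and C6 holds a methyl group and an aldehyde group. Two bonds form: N2-C6 and N3-C7. C6-C7 drops to a single bond, and N2-N5 drops to a single bond as well. In the product, N2 is tied to C6, N3 is tied to C7, and C6 carries four different groups. The saddle point and the minima on both sides were optimised at B3LYP-D3(BJ)/def2-SVP, and the saddle point is s-trans: the carbonyl group on C6 has its oxygen on the side of its bond to C6 away from the double bond C6-C7.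

I have three plain questions. How high is the barrier to making these bonds? How much energy does the whole step release? And how much do those figures differ when the same structures go to other levels?

Unless something else is named, an energy here is an electronic energy at B3LYP-D3(BJ)/def2-SVP in the gas phase and a barrier is counted from the separated molecules. For this step the calculation gives a 9.8 kcal/mol barrier at B3LYP-D3(BJ)/def2-SVP in the gas phase, in electronic energy, above the separated molecules. From the azide and the alkene through to the product, it arrives at a -23.7 kcal/mol reaction energy at B3LYP-D3(BJ)/def2-SVP in the gas phase, in electronic energy, between the separate, relaxed molecules of the two sides.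

The structures now stay as they are, and the basis set changes while the functional stays. The step now shows a 14.5 kcal/mol barrier at B3LYP-D3(BJ)/def2-TZVP//B3LYP-D3(BJ)/def2-SVP in the gas phase, in electronic energy, above the separated molecules. Going from B3LYP-D3(BJ)/def2-SVP to B3LYP-D3(BJ)/def2-TZVP//B3LYP-D3(BJ)/def2-SVP, in electronic energy in the gas phase, raises the barrier, counted from the separated molecules, by 4.7 kcal/mol. The drawn step as a whole comes to a -16.5 kcal/mol reaction energy at B3LYP-D3(BJ)/def2-TZVP//B3LYP-D3(BJ)/def2-SVP in the gas phase, in electronic energy, between the separate, relaxed molecules of the two sides.

The last change of method, on the same structures, swaps functional and basis set at once. This single point gives the step a 15.6 kcal/mol barrier at M06-2X/6-311+G(d,p)//B3LYP-D3(BJ)/def2-SVP in the gas phase, in electronic energy, above the separated molecules. The drawn step as a whole comes to a -28.4 kcal/mol reaction energy at M06-2X/6-311+G(d,p)//B3LYP-D3(BJ)/def2-SVP in the gas phase, in electronic energy, between the separate, relaxed molecules of the two sides. Going from B3LYP-D3(BJ)/def2-SVP to M06-2X/6-311+G(d,p)//B3LYP-D3(BJ)/def2-SVP, in electronic energy in the gas phase, raises the barrier, counted from the separated molecules, by 5.8 kcal/mol.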